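`C[C:5]1(C)[O:4][CH2:8]1`

Two methyl groups sit on C5 of the three-membered ring in `C[C:5]1(C)[CH2:8][O:4]1`, and two hydrogens, one of them H8, sit on C8, the other ring carbon. O4 completes the ring and is bonded to both carbons, so C5 carries four bonds to carbon and oxygen and no hydrogen at all, while C8 carries one bond to C5, one to O4 and its two hydrogens. The step as drawn is `C[C:5]1(C)[O:4][CH2:8]1>>C[CH:5](C)[O+:4]=[CH-:8]`. Its class: steps of two public data sets, computed anew, in which bonds between the same elements form, break and change their order in the same pattern. Two bonds break, one new bond forms, and one bond rises to a double bond. C5-C8 breaks, which opens the ring and leaves the two former ring carbons joined only through O4. C8-H8 breaks as well, and C5-H8 forms: H8 passes between the two carbons that were bonded in the reactant. C8-O4 rises to a double bond. In `[CH-:8]=[O+:4][CH:5](C)C`, C5 bears the former H8 beside its two methyl groups and O4, an isopropyl group on oxygen; O4 carries a formal positive charge, and C8, with one hydrogen left and O4 as its sole other neighbour, carries a formal negative charge. The two formal charges balance, and the molecule as a whole is neutral. The two methyl groups keep their bonds to C5, the second hydrogen keeps its bond to C8, and O4 stays bonded to C5. At the saddle point three of the four named atoms form a ring, and a bond that changes lies outside it. Both barriers are electronic energies in the gas phase, counted from the minimum at the reactant end of the path, on geometries from B3LYP-D3(BJ)/def2-SVP. The barrier of this step: 79.9 kcal/mol at M06-2X/def2-TZVP; 78.2 kcal/mol at ωB97M-V/def2-TZVP; the move, -1.7 kcal/mol. Of its class 223 steps are computed alike: for them that move has a median of -0.8 kcal/mol, and eight of ten lie between -2.2 kcal/mol and -0.2 kcal/mol: this step lies inside that span. What to allow for on a next step of this class computed alike: 1.4 kcal/mol around the barrier at M06-2X/def2-TZVP with the class's median added, as in eight of ten or more of these steps. For this step too the sum came within the allowance: 79.1 kcal/mol, 0.9 kcal/mol from its barrier at ωB97M-V/def2-TZVP; without the median added the miss is 1.7 kcal/mol; this step is itself among the 223 steps counted.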